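Which bonds change in the step `CCC[C:8]1=[CH:9][CH2:5][O:1][C:3](=O)[CH2:2]1>>CCC[C:8]([CH:9]=[CH2:5])=[CH2:2].O=[C:3]=[O:1]`, and what barrier does it have?

Two bonds have to break, C2-C3 and C5-O1, and no new pair of atoms becomes bonded. C2-C8 rises to a double bond, C9-C5 rises to a double bond, and O1-C3 rises to a double bond. In exchange, C8-C9 drops to a single bond.

The reactant `CCC[C:8]1=[CH:9][CH2:5][O:1][C:3](=O)[CH2:2]1` is a six-membered cyclic ester. Going round the ring, the atoms are O1, C3, C2, C8, C9 and C5, and C5 closes back onto O1. C3 is the carbonyl carbon: it is bonded to O1 and C2 and carries a further oxygen outside the ring. C2 and C5 are methylene groups, C9 carries one hydrogen, and C8 carries the propyl group. The ring's one carbon-carbon double bond joins C8 and C9. Every ring atom has a bond that changes.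

Cutting C2-C3 and C5-O1 divides the ring into two fragments. C3 departs with both its oxygens as carbon dioxide, `O=C=O`. The four carbons C2, C8, C9 and C5 remain a chain in that order, and this chain is the diene `[CH2:5]=[CH:9][C:8](=[CH2:2])CCC`. Its double bonds lie at C2-C8 and C9-C5, with C8-C9 as the single bond between them, and the propyl group stays on C8, an inner carbon of the diene. No hydrogen changes its atom, neither side bears a formal charge, and one molecule gives two.

Each number in a solvent rests on single points at the gas-phase geometries, in electronic energy at B3LYP-D3(BJ)/def2-SVP, and is set against the gas phase; the barrier is counted from the minimum at the reactant end of the path; up to 0.5 kcal/mol counts as about the same. The calculation finds a barrier of 37.1 kcal/mol in the gas phase for this fragmentation. For acetonitrile, the conductor-like model lowers the barrier by 2.9 kcal/mol; SMD lowers it by 2.2 kcal/mol. For toluene, the conductor-like model lowers the barrier by 1.5 kcal/mol; SMD lowers it by 0.7 kcal/mol. In the conductor-like model the barrier comes out 1.4 kcal/mol lower in acetonitrile than in toluene. Charges are IAO charges. The labelled atoms are the six ring atoms O1, C2, C3, C5, C8 and C9 as drawn: C2-C3 and C5-O1 break, C2-C8, C9-C5 and O1-C3 rise to double bonds, and C8-C9 drops to a single bond. The labelled atoms bear 0.27 e more charge, whatever its sign, at the transition state than at the reactant end of the path. Of every 100 steps computed alike whose labelled atoms bear over 0.10 e more charge, signs aside, at the transition state, acetonitrile in the conductor-like model lowers the barrier in 64, leaves it about the same in 20 and raises it in 16: this step is one of the 64 with the lower barrier; in SMD acetonitrile lowers this step's barrier.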